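In `CC(C)[C:4]#[N+:8][O-:5].C[C:3](C)=[CH2:2]>>CC(C)[C:4]1=[N:8][O:5][C:3](C)(C)[CH2:2]1`, what has to be made and what has to be broken? Two bonds form, C4-C2 and O5-C3, and no bond is lost outright. Two multiple bonds give up one bond each: C4-N8 drops to a double bond and C2-C3 drops to a single bond.

Take the partners in turn. On the left you have a nitrile oxide: C4 carries an isopropyl group and a triple bond to N8, N8 bears a formal plus charge, and O5 bears a formal minus charge. Beside it stands the alkene, with a methylene end at C2 and two methyl groups on C3.

Where does each end go? Read the product and you see it: C4 is bonded to C2, O5 is bonded to C3, and the two methyl groups stay on C3, next to the ring oxygen. Count the neighbours of C3 in the product: O5, C2 and the two methyl carbons. What about the formal charges? The product is drawn with none, with N8 in a double bond to C4 and a single bond to O5. Walk around the product's ring and you pass C4, N8, O5, C3 and C2 and arrive back at C4, so the ring has five atoms. The isopropyl group rides along on C4 and takes no part in the bond changes as drawn. C4-C2 and O5-C3 form in the same step, with no intermediate between the partners and the product.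

How high is the pass that this step has to cross?

No structure was relaxed in a solvent: each number there rests on single points at the gas-phase geometries and is set against the gas phase; energies are electronic, at B3LYP-D3(BJ)/def2-SVP, the barrier counted from the complex of the two partners; 0.5 kcal/mol or less counts as about the same. For the step you have just read, the calculation finds a barrier of 15.8 kcal/mol in the gas phase. At the saddle point the reacting atoms C4, N8, O5, C3 and C2 form a ring of five atoms. With the conductor-like model, acetonitrile raises the barrier by 0.3 kcal/mol; toluene raises it by 0.2 kcal/mol: both count as about the same as in the gas phase. With SMD, acetonitrile raises the barrier by 0.3 kcal/mol; toluene raises it by 0.3 kcal/mol: both count as about the same as in the gas phase. For each solvent the two continuum models, the conductor-like one and SMD, give barriers within 0.5 kcal/mol of each other. The charges are IAO charges. The labelled atoms are C4, N8 and O5 of the nitrile oxide and C2 and C3 of the alkene: C4-C2 and O5-C3 form, C4-N8 drops to a double bond, and C2-C3 drops to a single bond. Signs aside, the labelled atoms bear about as much charge at the transition state as at the reactant end of the path. In every 100 steps computed alike whose labelled atoms bear about as much charge, signs aside, at the transition state, acetonitrile in the conductor-like model lowers the barrier in 51, raises it in 16 and leaves it about the same in 33: this step belongs to the 33 with about the same barrier; in SMD acetonitrile leaves this step's barrier about the same.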